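Look at the reactant `CC(N)[C:4]1(O)[NH:3][O:7]1` and read it as drawn. You see a ring of three atoms: the carbon C4, the oxygen O7 and the nitrogen N3, which carries one hydrogen. C4 bears two further groups outside the ring, a hydroxyl group and a carbon that holds a methyl group and an amino group. Now look at the product `[H]/[O+]=[C:4](\[NH:3][O-:7])[C@H](C)N`. The ring is gone. C4-O7 breaks, while O7 stays attached to N3 and is drawn with a negative charge. The hydroxyl oxygen is drawn with a double bond to C4 and a positive charge. The whole step, with labels, is `CC(N)[C:4]1(O)[O:7][NH:3]1>>[H]/[O+]=[C:4](/[C@H](C)N)[NH:3][O-:7]`.

What would you say about this step from the structures alone? A forecaster who saw only the structures reasoned that the lone pair of the hydroxyl oxygen should push as the ring bond stretches. It reasoned that the opening of the small ring should help, and that the separation of charge should cost energy with the oxide poorly supported. Weighing the two, the forecaster expected a barrier of middling height. The forecaster thought that the step should run against the energy overall, so that the transition state should come late, with the breaking bond already long. The forecaster pictured a single continuous stretch with C4 flattening alongside, so it expected the path to run in one stage.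

Now walk along the path from the reactant end. You need two conventions for that. For the energies, the level is B3LYP-D3(BJ)/def2-SVP in the gas phase and the energies are given in electronic energy, unless something else is named; a barrier is counted from the minimum at the reactant end of the path. For the bonds, by bond order is meant the Wiberg bond order in the IAO basis.

Where does the ring bond stand at the start of the stretch? The calculation gives the answer for the ring atoms there: 3% into the stretch of the path in which the bonds change, the electronic energy at B3LYP-D3(BJ)/def2-SVP in the gas phase stands at 9.9 kcal/mol above the minimum at the reactant end of the path; C4-O7 is 1.48 Å long (bond order 0.87).

Keep your eye on the same two atoms and on the energy as you move on toward the product end. What does the bond look like further along? According to the calculation, 72% into the stretch of the path in which the bonds change, the electronic energy at B3LYP-D3(BJ)/def2-SVP in the gas phase stands at 35.0 kcal/mol above the minimum at the reactant end of the path; C4-O7 is 1.88 Å long (bond order 0.51).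

Where on this stretch is the bond midway in its change? By the calculation, C4-O7 is half changed at 62% of the stretch of the path in which the bonds change. And where is the top? In the calculated path, the transition state comes at 98% of that stretch. On the position of the transition state: the blind forecast that the transition state would be late holds: judged by how far the bond changes have come, the transition state is late. On the shape of the path: the forecast that the path would run in one stage holds: the path has a single stage.

How high is the top? For the climb the calculation gives a barrier of 38.1 kcal/mol in electronic energy above the minimum at the reactant end of the path at B3LYP-D3(BJ)/def2-SVP in the gas phase. On the same geometries, the second treatment gives a barrier of 39.0 kcal/mol in electronic energy above the minimum at the reactant end of the path at ωB97M-V/def2-TZVP//B3LYP-D3(BJ)/def2-SVP in the gas phase. On the height: the blind forecast of 24.0 kcal/mol for the barrier in electronic energy above the minimum at the reactant end of the path at B3LYP-D3(BJ)/def2-SVP in the gas phase came out 14.1 kcal/mol too low.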